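`C[B:2](C)[CH2:3]/[CH:8]=[CH:4]/c1ccc(Cl)cc1`

In the reactant, B2 carries two methyl groups and sits on the methylene carbon C3. C3 is joined to C8, and C8 is double-bonded to C4, the carbon that bears the para-chlorophenyl ring. The step is drawn as `C[B:2](C)[CH2:3]/[CH:8]=[CH:4]/c1ccc(Cl)cc1>>C[B:2](C)[C@H:4](c1ccc(Cl)cc1)[CH:8]=[CH2:3]`. B2-C4 forms and B2-C3 breaks, while C3-C8 rises to a double bond and C8-C4 drops to a single bond. The step drawn here, read from left to right, is a 1,3-borotropic shift of an allylboron compound.

The forecaster pictured the vacant p orbital on B2 reaching across the allyl unit, and it reasoned that the shift should be easy. It argued that the saddle point would keep partial conjugation between the ring and the carbons C4 and C8. The forecaster reasoned that the reactant held a styrene-like alkene and a carbon-boron bond on a primary carbon. It judged that the product would lose that conjugation and place boron on a secondary, benzylic carbon. The forecaster concluded that these losses would outweigh the benzylic gain, so the shift should be uphill. It inferred that an uphill shift would push the barrier above its easy start.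

Numbers need a convention. The level is ωB97M-V/def2-TZVP//B3LYP-D3(BJ)/def2-SVP in the gas phase and the energies are given in electronic energy, unless something else is named; a barrier is counted from the reactant at its lowest located minimum. For the saddle point of this shift, the calculation finds a barrier of 13.0 kcal/mol in electronic energy above the reactant at its lowest located minimum at ωB97M-V/def2-TZVP//B3LYP-D3(BJ)/def2-SVP in the gas phase. The blind forecast of 14.0 kcal/mol for the barrier in electronic energy above the reactant at its lowest located minimum at ωB97M-V/def2-TZVP//B3LYP-D3(BJ)/def2-SVP in the gas phase came out 1.0 kcal/mol too high, which counts as a hit.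

The same saddle point can be quoted in other kinds of energy. Zero-point energy brings a barrier of 13.8 kcal/mol in electronic energy with zero-point energy above the reactant at its lowest located minimum at ωB97M-V/def2-TZVP//B3LYP-D3(BJ)/def2-SVP in the gas phase. Enthalpy comes next, with a barrier of 12.8 kcal/mol in enthalpy above the reactant at its lowest located minimum at ωB97M-V/def2-TZVP//B3LYP-D3(BJ)/def2-SVP in the gas phase. The harmonic free energy gives a barrier of 17.1 kcal/mol in free energy (harmonic, 1 atm) above the reactant at its lowest located minimum at ωB97M-V/def2-TZVP//B3LYP-D3(BJ)/def2-SVP in the gas phase. The treatment of low modes gives a barrier of 15.5 kcal/mol in free energy (low modes after Grimme, 1 atm) above the reactant at its lowest located minimum at ωB97M-V/def2-TZVP//B3LYP-D3(BJ)/def2-SVP in the gas phase.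

The standard state of a free energy for a dissolved species is the reference concentration at which that free energy is quoted. On the molar standard state, the harmonic treatment yields a barrier of 17.1 kcal/mol in free energy (harmonic, 1 M) above the reactant at its lowest located minimum at ωB97M-V/def2-TZVP//B3LYP-D3(BJ)/def2-SVP in the gas phase. The low-mode treatment on that state yields a barrier of 15.5 kcal/mol in free energy (low modes after Grimme, 1 M) above the reactant at its lowest located minimum at ωB97M-V/def2-TZVP//B3LYP-D3(BJ)/def2-SVP in the gas phase.

The level of theory is the next choice. Across the levels, the barrier in electronic energy above the reactant at its lowest located minimum in the gas phase, always with the saddle point and the minima on both sides as optimised at B3LYP-D3(BJ)/def2-SVP, comes to 16.3 kcal/mol at B3LYP-D3(BJ)/def2-SVP, 16.4 kcal/mol at B3LYP-D3(BJ)/6-31G(d), 14.3 kcal/mol at ωB97X-D/6-311+G(d,p), 14.1 kcal/mol at ωB97X-D/def2-TZVP and 13.0 kcal/mol at ωB97M-V/def2-TZVP. Taken one at a time, in electronic energy in the gas phase, the change from B3LYP-D3(BJ)/def2-SVP to B3LYP-D3(BJ)/6-31G(d)//B3LYP-D3(BJ)/def2-SVP moves the barrier, counted from the reactant at its lowest located minimum, by 0.1 kcal/mol, which counts as about the same. Next, in electronic energy in the gas phase, the change from B3LYP-D3(BJ)/def2-SVP to ωB97X-D/6-311+G(d,p)//B3LYP-D3(BJ)/def2-SVP lowers the barrier, counted from the reactant at its lowest located minimum, by 2.0 kcal/mol. Then, in electronic energy in the gas phase, the change from B3LYP-D3(BJ)/def2-SVP to ωB97X-D/def2-TZVP//B3LYP-D3(BJ)/def2-SVP lowers the barrier, counted from the reactant at its lowest located minimum, by 2.2 kcal/mol.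

Continuum media come last. For the first solvent, going from the gas phase to a conductor-like polarizable continuum model of toluene at B3LYP-D3(BJ)/def2-SVP, in electronic energy, moves the barrier, counted from the reactant at its lowest located minimum, by 0.4 kcal/mol, which counts as about the same, and going from the gas phase to the SMD (solvation model based on density) continuum model of toluene at B3LYP-D3(BJ)/def2-SVP, in electronic energy, moves the barrier, counted from the reactant at its lowest located minimum, by 0.0 kcal/mol, which counts as about the same. For the second, going from the gas phase to a conductor-like polarizable continuum model of acetonitrile at B3LYP-D3(BJ)/def2-SVP, in electronic energy, moves the barrier, counted from the reactant at its lowest located minimum, by 0.7 kcal/mol, which counts as about the same, and going from the gas phase to the SMD (solvation model based on density) continuum model of acetonitrile at B3LYP-D3(BJ)/def2-SVP, in electronic energy, moves the barrier, counted from the reactant at its lowest located minimum, by 0.7 kcal/mol, which counts as about the same.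

That leaves where the step leads. The path ends with a reaction energy of 3.9 kcal/mol in electronic energy between the minima at the two ends of the path at ωB97M-V/def2-TZVP//B3LYP-D3(BJ)/def2-SVP in the gas phase. The geometry's own level gives a reaction energy of 5.9 kcal/mol in electronic energy between the minima at the two ends of the path at B3LYP-D3(BJ)/def2-SVP in the gas phase. The two sides yield a reaction energy of 3.9 kcal/mol in electronic energy between the separate, relaxed molecules of the two sides at ωB97M-V/def2-TZVP//B3LYP-D3(BJ)/def2-SVP in the gas phase. The blind forecast of 5.0 kcal/mol for the reaction energy in electronic energy between the separate, relaxed molecules of the two sides at ωB97M-V/def2-TZVP//B3LYP-D3(BJ)/def2-SVP in the gas phase came out 1.1 kcal/mol too high, which counts as a hit.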